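In `CC(Cl)=[C:7]=[O:9]`, C7 is double-bonded to O9 and to a carbon that bears a chlorine atom and a methyl group. In `CC[C:3](C)=[C:4]=O`, C4 is double-bonded to its oxygen and to C3, and C3 bears an ethyl group and a methyl group. The reaction as drawn is `CC(Cl)=[C:7]=[O:9].CC[C:3](C)=[C:4]=O>>CC[C@@:3]1(C)/[C:7](=C(/C)Cl)[O:9][C:4]1=O`. As drawn, from left to right, this step is a [2+2] cycloaddition of two ketenes to a 4-alkylidene beta-lactone (the diketene type). The product holds a four-membered ring. The new bonds are C3-C7 and C4-O9, C3-C4 drops to a single bond, and C7-O9 drops to a single bond. The carbon with the chlorine atom stays outside the ring, double-bonded to C7, while the ethyl and methyl groups remain on C3.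

This discussion concerns one saddle point and the several numbers that can be quoted for it. How high is the barrier? In which kind of energy is it stated, and from which starting point is it counted? Throughout, the level is ωB97M-V/def2-TZVP//B3LYP-D3(BJ)/def2-SVP in the gas phase and the energies are given in electronic energy, unless something else is named; a barrier is counted from the separated molecules.

The value to begin from is a barrier in electronic energy above the separated molecules at ωB97M-V/def2-TZVP//B3LYP-D3(BJ)/def2-SVP in the gas phase that comes to 14.4 kcal/mol. Next comes a barrier in electronic energy with zero-point energy above the separated molecules at ωB97M-V/def2-TZVP//B3LYP-D3(BJ)/def2-SVP in the gas phase that comes to 15.6 kcal/mol. The ladder continues with a barrier in enthalpy above the separated molecules at ωB97M-V/def2-TZVP//B3LYP-D3(BJ)/def2-SVP in the gas phase that comes to 14.8 kcal/mol. For this step the calculation arrives at a barrier in free energy (harmonic, 1 atm) above the separated molecules at ωB97M-V/def2-TZVP//B3LYP-D3(BJ)/def2-SVP in the gas phase that comes to 29.6 kcal/mol. The free energy of activation is the difference in free energy between the saddle point and the chosen starting point, and it is this quantity that enters the rate constant of transition-state theory through an exponential. The low vibrational modes admit a second treatment. It yields a barrier in free energy (low modes after Grimme, 1 atm) above the separated molecules at ωB97M-V/def2-TZVP//B3LYP-D3(BJ)/def2-SVP in the gas phase that comes to 29.8 kcal/mol. The standard state is the remaining setting. With the other standard state the computed values are a barrier in free energy (harmonic, 1 M) above the separated molecules at ωB97M-V/def2-TZVP//B3LYP-D3(BJ)/def2-SVP in the gas phase that comes to 27.7 kcal/mol, and beside it a barrier in free energy (low modes after Grimme, 1 M) above the separated molecules at ωB97M-V/def2-TZVP//B3LYP-D3(BJ)/def2-SVP in the gas phase that comes to 27.9 kcal/mol.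

Every number so far shares one starting point, the separated molecules. The count can also begin at a second zero. That choice yields a barrier in electronic energy above the complex of the two partners at ωB97M-V/def2-TZVP//B3LYP-D3(BJ)/def2-SVP in the gas phase that comes to 18.9 kcal/mol. Next comes a barrier in electronic energy with zero-point energy above the complex of the two partners at ωB97M-V/def2-TZVP//B3LYP-D3(BJ)/def2-SVP in the gas phase that comes to 19.4 kcal/mol. The ladder continues with a barrier in enthalpy above the complex of the two partners at ωB97M-V/def2-TZVP//B3LYP-D3(BJ)/def2-SVP in the gas phase that comes to 17.9 kcal/mol. The free-energy entries on this footing are a barrier in free energy (harmonic, 1 atm) above the complex of the two partners at ωB97M-V/def2-TZVP//B3LYP-D3(BJ)/def2-SVP in the gas phase that comes to 23.4 kcal/mol and a barrier in free energy (low modes after Grimme, 1 atm) above the complex of the two partners at ωB97M-V/def2-TZVP//B3LYP-D3(BJ)/def2-SVP in the gas phase that comes to 21.5 kcal/mol. How far apart do the two zeros lie? Counted from the complex of the two partners the barrier in electronic energy at B3LYP-D3(BJ)/def2-SVP in the gas phase is 7.2 kcal/mol higher than counted from the separated molecules. The depth of the complex is no sharp number here: in a double-zeta basis close partners borrow each other's basis functions, and that lowers both the complex and the transition state by a few kcal/mol against the separated molecules.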